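`COC(=O)[N-:2][N+:1](C)=[CH2:3].C[C:9]#[C:4]CC#N`

Bonds to make: C3-C4 and N2-C9. None to break outright. The whole thing as drawn, with labels on the reacting atoms: `COC(=O)[N-:2][N+:1](C)=[CH2:3].C[C:9]#[C:4]CC#N>>COC(=O)[N:2]1[N:1](C)[CH2:3][C:4](CC#N)=[C:9]1C`

The step drawn here, read from left to right, is a 1,3-dipolar cycloaddition of an azomethine imine to an alkyne.

Left partner, `[CH2:3]=[N+:1](C)[N-:2]C(=O)OC`: N2 carries the formal negative charge and the methoxycarbonyl group. N1 carries the formal positive charge and a methyl group, and it is double-bonded to the methylene carbon C3. So the three-atom unit runs N2, N1, C3, with N1 in the middle.

Right partner, `C[C:9]#[C:4]CC#N`: the triple bond C4-C9, with a methyl group on C9 and a cyanomethyl group on C4. The two alkyne carbons carry different groups, so the labels matter here: as drawn, the methylene end C3 bonds to C4, and N2 bonds to C9. The cyano group stands outside the reacting atoms.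

The product, `COC(=O)[N:2]1[C:9](C)=[C:4](CC#N)[CH2:3][N:1]1C`, holds a five-membered ring with its two nitrogens side by side, and it carries no formal charges. In the drawing, C3-N1 drops to a single bond, and C4-C9 ends up as the double bond of the ring.

Convention for these notes: the setting, unless another is named: electronic energy, B3LYP-D3(BJ)/def2-SVP, the gas phase, with a barrier measured from the complex of the two partners. Same for the bonds: by bond order is meant the Wiberg bond order in the IAO basis, by charge the IAO charge.

Now along the path, with an eye on the atom pairs C3 and C4, N2 and C9. Once 1% of the stretch of the path in which the bonds change lies behind, the electronic energy at B3LYP-D3(BJ)/def2-SVP in the gas phase has come to 6.5 kcal/mol above the complex of the two partners; C3-C4 measures 2.68 Å (bond order 0.06), N2-C9 measures 2.70 Å (0.05).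

Where does the transition state lie? 27% of the stretch of the path in which the bonds change lies before the transition state.

How high does it stand? The calculation finds a 12.0 kcal/mol barrier in electronic energy above the complex of the two partners at B3LYP-D3(BJ)/def2-SVP in the gas phase. Next to that stands a 13.9 kcal/mol barrier in electronic energy above the complex of the two partners at ωB97M-V/def2-TZVP//B3LYP-D3(BJ)/def2-SVP in the gas phase.

What do C3-C4 and N2-C9 look like at that saddle point? Once 27% of the stretch of the path in which the bonds change lies behind, the electronic energy at B3LYP-D3(BJ)/def2-SVP in the gas phase has come to 12.0 kcal/mol above the complex of the two partners; C3-C4 measures 2.22 Å (bond order 0.31), N2-C9 measures 2.41 Å (0.21).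

How far have the two forming bonds come there in bond order? At the transition state the two forming bonds stand, on average, at 25% of their change in bond order; under 40% counts as early and over 60% as late, so it is early; the per cent of the stretch measures something else, the place on the way.

The path runs in one stage.

Now the other side of the saddle point, and C3-C4 and N2-C9 once more. Once 99% of the stretch of the path in which the bonds change lies behind, the electronic energy at B3LYP-D3(BJ)/def2-SVP in the gas phase has come to 45.0 kcal/mol below the complex of the two partners; C3-C4 measures 1.52 Å (bond order 0.98), N2-C9 measures 1.48 Å (0.96).

At 99% of that stretch the path is not yet at its end: the energy there lies 14.0 kcal/mol above the minimum at the product end of the path. The calculation gives a -59.0 kcal/mol reaction energy in electronic energy between the minima at the two ends of the path at B3LYP-D3(BJ)/def2-SVP in the gas phase.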